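Before trusting any barrier, look at what is drawn. The diene is `Br[c:8]1[cH:1][cH:4]o[cH:5]1`, a five-membered ring holding one oxygen. Bromine sits on C8. C4 and C5 are the two carbons next to the ring oxygen, and each bears a hydrogen. The partner is `O=C1C=CC(=O)[CH:7]=[C:2]1F`, a six-membered ring with two carbonyl groups. Fluorine sits on C2, hydrogen on C7, and each of these two carbons is joined to one carbonyl carbon.

What must change to reach `O=C1C=CC(=O)[C@@H:7]2[C@H:5]3O[C@H:4]([CH:1]=[C:8]3Br)[C@:2]12F`? Two bonds form: C4-C2 forms and C5-C7 forms. C4-C1 drops to a single bond, C8-C5 drops to a single bond, and C2-C7 drops to a single bond, while C1-C8 rises to a double bond. At the saddle point the reacting atoms form a ring of six atoms, and its shape is endo. The saddle point and the minima on both sides were optimised at B3LYP-D3(BJ)/def2-SVP in the gas phase; every other level is a single point on those structures.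

Now the sceptic's questions. How high is the barrier, and how does that answer depend on the level named beside it? What does the other basis set do to it, with everything else kept? What does the third level do? A convention has to be fixed before any energy is quoted: unless something else is named, an energy here is an electronic energy at B3LYP-D3(BJ)/def2-SVP in the gas phase, and a barrier is counted from the separated molecules.

The shifts come before the barriers themselves. Taking the other basis set to begin with, the calculation finds that in electronic energy in the gas phase, the change from B3LYP-D3(BJ)/def2-SVP to B3LYP-D3(BJ)/def2-TZVP//B3LYP-D3(BJ)/def2-SVP raises the barrier, counted from the separated molecules, by 3.8 kcal/mol. Then the third level is put in its place, and in electronic energy in the gas phase, the change from B3LYP-D3(BJ)/def2-SVP to M06-2X/6-31G(d)//B3LYP-D3(BJ)/def2-SVP moves the barrier, counted from the separated molecules, by 0.3 kcal/mol, which counts as about the same.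

What, then, are the barriers behind these shifts, in the same order of levels? Computed side by side, keeping the structures of the saddle point and of the minima on both sides as B3LYP-D3(BJ)/def2-SVP gave them, the barrier in electronic energy above the separated molecules in the gas phase is 14.6 kcal/mol at B3LYP-D3(BJ)/def2-SVP, 18.5 kcal/mol at B3LYP-D3(BJ)/def2-TZVP and 14.3 kcal/mol at M06-2X/6-31G(d).

One question remains, on the other side of the saddle point: what does each level say of the product against the two starting molecules? The geometry's own level yields a -7.1 kcal/mol reaction energy in electronic energy between the separate, relaxed molecules of the two sides at B3LYP-D3(BJ)/def2-SVP in the gas phase. With the second level comes a -2.7 kcal/mol reaction energy in electronic energy between the separate, relaxed molecules of the two sides at B3LYP-D3(BJ)/def2-TZVP//B3LYP-D3(BJ)/def2-SVP in the gas phase. The third level returns a -12.6 kcal/mol reaction energy in electronic energy between the separate, relaxed molecules of the two sides at M06-2X/6-31G(d)//B3LYP-D3(BJ)/def2-SVP in the gas phase. Outside that comparison, ωB97M-V/def2-TZVP, which benchmarks usually find more accurate, gives this step a reaction energy of -12.7 kcal/mol on the same geometries.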